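`O=[C:7]=[N:5]/C=C\C=[CH:6]\O`

Study notes on a ring closure from an open chain. The drawing comes first. C7 is the central carbon of the isocyanate group, with double bonds to N5 and to an oxygen. N5 also carries the unsaturated chain, which runs through four carbons, the last of them C6. C6 bears the hydroxyl group and H6, and it has a double bond to its neighbour in the chain. The reaction as drawn is `O=[C:7]=[N:5]/C=C\C=[CH:6]\O>>O=[c:7]1[nH:5]ccc[c:6]1O`. On the right C7 and C6 are joined, so a six-membered ring has closed, and the former H6 now sits on N5. Two bonds form, N5-H6 and C7-C6, and one breaks, C6-H6.

From the structures the forecaster reasoned that C6 would be the nucleophilic end, pushed by its hydroxyl group, a mistaken premise, since that group makes the neighbouring alkene carbon nucleophilic, not the carbon that bears it. It reasoned that C7 would be the strongly electrophilic acceptor. From that premise about C6, the forecaster expected C7-C6 to run ahead of C6-H6, since the polarity of the two ends should then match. It argued that H6 would then turn acidic on the closed ring and that N5 would be basic enough to take it. The forecaster pictured two stages through a single transition state: ring closure in the first, hydrogen transfer in the second. It expected that transition state to be central, with C7-C6 partly contracted and H6 barely displaced. The forecaster judged the barrier by comparison with ring closures of this kind. The isocyanate and the hydroxyl group should lower it, and the loss of conjugation should raise it.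

Convention for everything below: barriers are counted from the minimum at the reactant end of the path; unless something else is named they are given in electronic energy, in the gas phase, at B3LYP-D3(BJ)/def2-SVP. The bond orders are of Wiberg's kind, in the IAO basis.

Where does the transition state lie? The transition state comes at 16% of the stretch of the path in which the bonds change. Looking at H6 and at C7-C6, at 16% of the stretch of the path in which the bonds change the electronic energy at B3LYP-D3(BJ)/def2-SVP in the gas phase is 83.2 kcal/mol above the minimum at the reactant end of the path, with N5-H6 at 1.12 Å (bond order 0.59), C7-C6 at 2.56 Å (0.13), C6-H6 at 1.72 Å (0.24). The guess that H6 would be barely displaced does not hold: it is already closer to N5 than to C6 at the transition state. The climb to that point comes out as a 79.5 kcal/mol barrier in electronic energy above the minimum at the reactant end of the path at ωB97M-V/def2-TZVP//B3LYP-D3(BJ)/def2-SVP in the gas phase. The path itself has an 83.2 kcal/mol barrier in electronic energy above the minimum at the reactant end of the path at B3LYP-D3(BJ)/def2-SVP in the gas phase. The blind forecast of 31.0 kcal/mol for the barrier in electronic energy above the minimum at the reactant end of the path at B3LYP-D3(BJ)/def2-SVP in the gas phase lies 52.2 kcal/mol under the calculated value. As to where the saddle sits, the blind forecast that the transition state would be central holds: the three forming and breaking bonds have made 51% of their change in bond order at the transition state, on average: by that measure (under 40% early, over 60% late) it is central; where it lies on the way, in per cent of the stretch, is another measure.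

In what order do N5-H6, C7-C6 and C6-H6 change? Along the path C6-H6 and N5-H6 change together. Along the path C7-C6 lags behind N5-H6. C6-H6 is half changed at 11% of the stretch of the path in which the bonds change, while C7-C6 is half changed at 44% of that stretch. The blind forecast that C7-C6 would change before C6-H6 along the path does not hold: along the path C7-C6 lags behind C6-H6. On the number of stages, the forecast that the path would run in two stages does not hold: along the path the bonds change in one stage.

Now C7-C6 is the bond to watch: at 51% of the stretch of the path in which the bonds change the electronic energy at B3LYP-D3(BJ)/def2-SVP in the gas phase is 61.2 kcal/mol above the minimum at the reactant end of the path, with N5-H6 at 1.03 Å (bond order 0.85), C7-C6 at 2.14 Å (0.59), C6-H6 at 2.28 Å (0.03). The point at 51% of that stretch is not the path's end: its energy stands 98.2 kcal/mol above the minimum at the product end of the path. The whole step carries a -37.0 kcal/mol reaction energy in electronic energy between the minima at the two ends of the path at B3LYP-D3(BJ)/def2-SVP in the gas phase.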